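Notes to self on the azide plus enamine addition. The forecaster pictured both new sigma bonds forming in one transition state, closing a five-membered ring out of the three nitrogens and the two alkene carbons.

What the drawing shows: partner A is `COC[N:3]=[N+:4]=[N-:2]`, which bears N2, N3 and N4, and partner B is `[CH2:7]=[CH:8]N(C)C`, which bears C7 and C8. The whole step is `COC[N:3]=[N+:4]=[N-:2].CN(C)[CH:8]=[CH2:7]>>COC[N:3]1[N:4]=[N:2][CH2:7][C@@H:8]1N(C)C`. N3 carries the methoxymethyl group and N2 is the free end of the nitrogen chain. C8 carries the dimethylamino group and C7 is the methylene end of the alkene. The new bonds are N3-C8 and N2-C7, and the product `COCN1N=NC[C@@H]1N(C)C` is a five-membered ring.

Now the reasoning from the structures alone. The forecaster reasoned that the dimethylamino group would push electron density onto C7. It thought C7 should be the nucleophilic end of the alkene, and that C8 should be the end that tolerates positive character. For the nitrogen chain, the forecaster judged that N2 would be the terminus a nucleophile goes for, while N3 was expected to be the richer end. The forecaster inferred that C7 would reach for N2 with some urgency. The closure at C8 was expected to wait, since in the forecaster's view the developing positive character there could spread onto the amino nitrogen. The two forming distances were therefore expected to be unequal at the saddle point, with N2-C7 guessed as the tighter contact and N3-C8 guessed as the more open one.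

On the energy side, the forecaster argued that the amino substituent would bring the alkene's filled orbital close to the empty orbital of the nitrogen partner, so the climb should come out below that of an unactivated alkene. It thought the methoxymethyl group might help a bit in accepting density. The forecaster assumed the ring formation would release a good deal of energy. From that and from the open geometry it pictured, the ring was expected to be still unclosed at the top of the climb.

Over to the computed geometry, starting with the carbon that bears the amino group. The optimised saddle point has an N3-C8 distance of 2.45 Å at the transition state. For this contact, the forecast of 2.48 Å for N3-C8 is 0.03 Å longer than the calculated value and counts as a hit. At the methylene end the structure shows an N2-C7 distance of 1.99 Å. The forecast of 2.12 Å for N2-C7 is 0.13 Å longer than the calculated value and counts as a hit. For reference, the finished ring has an N3-C8 distance of 1.49 Å at the product end of the path and an N2-C7 distance of 1.48 Å. The reacting atoms form a ring of five atoms at the saddle point, which has a single imaginary frequency of 287i cm-1. Within that mode, of the stretching of the two forming bonds in the imaginary mode, N2-C7 makes up 81%.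

The next question is how far each bond has come. A convention to keep in mind: the bond orders are of Wiberg's kind, in the IAO basis and the charges are IAO charges, at B3LYP-D3(BJ)/def2-SVP. By that measure, N3-C8 has covered 18% of the way to its product bond order at the transition state, and N2-C7 has covered 47% of the way to its product bond order. Averaged, the two forming bonds have made 32% of their change in bond order on average. The bonds already present are also worth noting for later: the calculation finds a bond order of 1.38 for N3-N4, a bond order of 1.40 for C8-C7 and a bond order of 1.98 for N4-N2. Where the saddle point sits on the path: the blind forecast that the transition state would be early holds: the transition state is early.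

The frontier orbitals are quick to note as well: the gap from the HOMO of partner A to the LUMO of partner B at B3LYP-D3(BJ)/def2-SVP, 8.5 eV, is larger than the gap from the HOMO of partner B to the LUMO of partner A at B3LYP-D3(BJ)/def2-SVP, 4.3 eV.

Last, the energies. Convention for these: barriers are counted from the separated molecules; unless something else is named they are given in electronic energy, in the gas phase, at ωB97M-V/def2-TZVP//B3LYP-D3(BJ)/def2-SVP. The overall change comes out as a reaction energy of -30.1 kcal/mol in electronic energy between the separate, relaxed molecules of the two sides at ωB97M-V/def2-TZVP//B3LYP-D3(BJ)/def2-SVP in the gas phase. Worth remembering how the climb depends on the method, so I keep the whole row: with the saddle point and the minima on both sides kept as optimised at B3LYP-D3(BJ)/def2-SVP, the barrier in electronic energy above the separated molecules in the gas phase comes to 6.9 kcal/mol at B3LYP-D3(BJ)/def2-SVP, 12.4 kcal/mol at B3LYP/6-31G(d), 10.7 kcal/mol at M06-2X/6-31G(d), 12.5 kcal/mol at ωB97X-D/6-311+G(d,p) and 14.7 kcal/mol at ωB97M-V/def2-TZVP. Concerning the last entry of that row, the blind forecast of 14.0 kcal/mol for the barrier in electronic energy above the separated molecules at ωB97M-V/def2-TZVP//B3LYP-D3(BJ)/def2-SVP in the gas phase lies 0.7 kcal/mol under the calculated value and counts as a hit.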